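`c1ccc(/[CH:5]=[CH:8]/[CH:1]=[CH:7]/COC[CH:4]=[CH2:6])nc1`

Take nothing on trust and begin with what the drawing shows. C5 carries a pyridine ring, joined through the ring carbon beside the nitrogen. C5, C8, C1 and C7 form a chain of four carbons with alternating double bonds. C7 carries a methylene group, and from there a tether runs through an oxygen and a second methylene to C4. C4 is double-bonded to C6, a terminal carbon with nothing else on it. The step as drawn is `c1ccc(/[CH:5]=[CH:8]/[CH:1]=[CH:7]/COC[CH:4]=[CH2:6])nc1>>c1ccc([C@@H:5]2[CH2:6][C@H:4]3COC[C@@H:7]3[CH:1]=[CH:8]2)nc1`.

The step drawn here, read from left to right, is an intramolecular Diels-Alder reaction.

Two bonds form, C7-C4 and C5-C6. C1-C8 rises to a double bond, while C7-C1, C8-C5 and C4-C6 each drop to a single bond. The structure on the right holds a five-membered ring with the oxygen in it, fused to a six-membered carbon ring.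

From these structures the forecaster reasoned that both new bonds would form in a single event, through one transition state and with no intermediate. The forecaster expected C7-C4 to change before C5-C6. The forecaster argued that the tether would hold C7 and C4 close, while C6 would reach C5 unconstrained. It reasoned that the pyridine ring would stabilise any electron deficiency building at C5 (probably a mistaken premise, as this ring withdraws electrons and is better at stabilising negative charge there), so C5-C6 should trail. The forecaster thought the terminal alkene would lack any strong polarization to speed the reaction. The forecaster reasoned that a trans-fused arrangement on a short tether would twist the diene, and that this should make the climb harder. The transition state should sit midway between reactant and product.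

Now to the calculation. The level is B3LYP-D3(BJ)/def2-SVP in the gas phase and the energies are given in electronic energy, unless something else is named; a barrier is counted from the minimum at the reactant end of the path. The bond orders are of Wiberg's kind, in the IAO basis and the charges are IAO charges.

How wide are the gaps between C7 and C4, and between C5 and C6, on the way up? At 23% of the stretch of the path in which the bonds change the electronic energy at B3LYP-D3(BJ)/def2-SVP in the gas phase is 12.9 kcal/mol above the minimum at the reactant end of the path, with C7-C4 at 2.39 Å (bond order 0.14), C5-C6 at 2.58 Å (0.12).

Where does the transition state lie? The transition state lies at 47% of the stretch of the path in which the bonds change. The blind forecast that the transition state would be central does not hold: judged by how far the bond changes have come, the transition state is early.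

How high is that point? The climb to it comes out as a 17.2 kcal/mol barrier in electronic energy above the minimum at the reactant end of the path at B3LYP-D3(BJ)/def2-SVP in the gas phase. Beside it stands a 21.1 kcal/mol barrier in electronic energy above the minimum at the reactant end of the path at ωB97M-V/def2-TZVP//B3LYP-D3(BJ)/def2-SVP in the gas phase. The blind forecast of 23.0 kcal/mol for the barrier in electronic energy above the minimum at the reactant end of the path at B3LYP-D3(BJ)/def2-SVP in the gas phase lies 5.8 kcal/mol over the calculated value.

Do C7-C4 and C5-C6 change together or one after the other? C7-C4 is half changed at 53% of the stretch of the path in which the bonds change, and C5-C6 is half changed at 57% of that stretch. The blind forecast that C7-C4 would change before C5-C6 along the path stays open: the calculation does not settle it.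

And the number of stages? The forecast that the path would run in one stage holds: the path runs in one stage.

How long are C7-C4 and C5-C6 near the close of that stretch? At 97% of the stretch of the path in which the bonds change the electronic energy at B3LYP-D3(BJ)/def2-SVP in the gas phase is 18.1 kcal/mol below the minimum at the reactant end of the path, with C7-C4 at 1.58 Å (bond order 0.93), C5-C6 at 1.76 Å (0.90). The point at 97% of that stretch is not the path's end: its energy stands 13.5 kcal/mol above the minimum at the product end of the path. The calculation gives a reaction energy in electronic energy between the minima at the two ends of the path at B3LYP-D3(BJ)/def2-SVP in the gas phase that comes to -31.6 kcal/mol.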